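Two bonds have to be made in `COC(=O)[c:3]1[cH:4][cH:1]o[cH:7]1.c1coc([CH:9]=[O:8])n1>>COC(=O)[C:3]1=[CH:4][C@@H:1]2O[C@H:7]1[C@H:9](c1ncco1)[O:8]2`: C7-C9 and C1-O8. No bond breaks outright. C9-O8 drops to a single bond. C7-C3 drops to a single bond, C4-C1 drops to a single bond, and C3-C4 rises to a double bond.

As drawn, from left to right, this step is a hetero-Diels-Alder reaction of a diene with a heterodienophile.

Look at what sits on those atoms. The ester group stands on C3, next to C7, and the oxazole ring stands on C9, the aldehyde carbon. C7 and C1 are the two carbons that flank the ring oxygen, so that oxygen ends up as a bridge between them in the product. C3 keeps the ester group and in the product carries the double bond to C4.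

A synthetic chemist reading this result wants plain numbers for the climb to the saddle point, and wants to know how much those numbers depend on the level chosen. The saddle point and the minima on both sides were optimised at B3LYP-D3(BJ)/def2-SVP, and every other level named here is a single point on those structures. At the saddle point the reacting atoms form a ring of six atoms, and the transition state is endo.

So the questions are simple. What does going to another level do to the barrier? How high is the barrier at each level? And what is the reaction energy at each?

What follows is electronic energy at B3LYP-D3(BJ)/def2-SVP in the gas phase, with each barrier counted from the separated molecules, wherever nothing else is named.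

Take the shifts, starting with the two levels that share one basis set. In electronic energy in the gas phase, the change from B3LYP-D3(BJ)/def2-SVP to B3LYP/6-31G(d)//B3LYP-D3(BJ)/def2-SVP raises the barrier, counted from the separated molecules, by 8.3 kcal/mol. The second level with that basis set comes next: in electronic energy in the gas phase, the change from B3LYP-D3(BJ)/def2-SVP to M06-2X/6-31G(d)//B3LYP-D3(BJ)/def2-SVP lowers the barrier, counted from the separated molecules, by 1.4 kcal/mol. Then come the two levels that share another basis set. In electronic energy in the gas phase, the change from B3LYP-D3(BJ)/def2-SVP to B3LYP-D3(BJ)/def2-TZVP//B3LYP-D3(BJ)/def2-SVP raises the barrier, counted from the separated molecules, by 4.4 kcal/mol. The fourth single point remains: in electronic energy in the gas phase, the change from B3LYP-D3(BJ)/def2-SVP to PBE0-D3(BJ)/def2-TZVP//B3LYP-D3(BJ)/def2-SVP moves the barrier, counted from the separated molecules, by 0.7 kcal/mol: the two values count as about the same.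

So far these are differences. Now the barriers themselves, in the same order, with the level of the optimised structures at the head. For those structures the calculation gives a barrier that comes to 21.7 kcal/mol above the separated molecules, in electronic energy at B3LYP-D3(BJ)/def2-SVP in the gas phase. The first single point yields a barrier that comes to 30.0 kcal/mol above the separated molecules, in electronic energy at B3LYP/6-31G(d)//B3LYP-D3(BJ)/def2-SVP in the gas phase. The second brings a barrier that comes to 20.3 kcal/mol above the separated molecules, in electronic energy at M06-2X/6-31G(d)//B3LYP-D3(BJ)/def2-SVP in the gas phase. The third comes out as a barrier that comes to 26.1 kcal/mol above the separated molecules, in electronic energy at B3LYP-D3(BJ)/def2-TZVP//B3LYP-D3(BJ)/def2-SVP in the gas phase. The fourth stands at a barrier that comes to 21.0 kcal/mol above the separated molecules, in electronic energy at PBE0-D3(BJ)/def2-TZVP//B3LYP-D3(BJ)/def2-SVP in the gas phase.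

Now the two ends of the path, the bridged product against the starting molecules, again in the same order. At the level of the optimised structures the calculation has a reaction energy that comes to 5.4 kcal/mol between the separate, relaxed molecules of the two sides, in electronic energy at B3LYP-D3(BJ)/def2-SVP in the gas phase. The first single point yields a reaction energy that comes to 12.6 kcal/mol between the separate, relaxed molecules of the two sides, in electronic energy at B3LYP/6-31G(d)//B3LYP-D3(BJ)/def2-SVP in the gas phase. The second brings a reaction energy that comes to -2.0 kcal/mol between the separate, relaxed molecules of the two sides, in electronic energy at M06-2X/6-31G(d)//B3LYP-D3(BJ)/def2-SVP in the gas phase. The third comes out as a reaction energy that comes to 10.4 kcal/mol between the separate, relaxed molecules of the two sides, in electronic energy at B3LYP-D3(BJ)/def2-TZVP//B3LYP-D3(BJ)/def2-SVP in the gas phase. The fourth stands at a reaction energy that comes to 1.1 kcal/mol between the separate, relaxed molecules of the two sides, in electronic energy at PBE0-D3(BJ)/def2-TZVP//B3LYP-D3(BJ)/def2-SVP in the gas phase.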